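Which bonds have to be made and broken to get from one side to the other in `C/[C:3]([CH3:7])=[CH:8]/[CH:2]=[N:4]/C(F)F>>C[C:3](=[CH2:7])/[CH:8]=[CH:2]\[NH:4]C(F)F`?

H7-N4 has to form and H7-C7 has to break. As drawn, from left to right, this step is a [1,5] sigmatropic shift of hydrogen from a methyl group, cis to the imine carbon and facing the lone pair of nitrogen, to the nitrogen of a 1-azadiene, giving a dienamine.

On the left stands `CC(C)=C/C=N/C(F)F`, an azadiene whose double bonds are C2-N4 and C3-C8, linked by the single bond C8-C2. On the right stands `[CH2:7]=[C:3](C)/[CH:8]=[CH:2]\[NH:4]C(F)F`, the dienamine. The chain of reacting heavy atoms runs C7, C3, C8, C2, N4. H7 is bonded to one end of that chain on the left and to the other end on the right. Along the chain, C7-C3 rises to a double bond and C3-C8 drops to a single bond. Then C8-C2 rises to a double bond and C2-N4 drops to a single bond. C7, a methyl carbon in the reactant, is a methylene end in the product. N4, an imine nitrogen in the reactant, is an amine nitrogen in the product. C3 carries a second methyl group, and N4 carries a difluoromethyl group. As drawn in the product, C3 and N4 stand cis across C8-C2.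

Throughout this class one molecule becomes another; the level is B3LYP-D3(BJ)/def2-SVP in the gas phase, for geometries and harmonic frequencies too; both reaction energies are differences between the reactant and the product, each at its lowest located minimum, product side less reactant side; each species counts as an ideal gas at 1 atm, 298.15 K. A correction of +0.3 kcal/mol leads from this step's reaction energy of 3.7 kcal/mol in electronic energy to 4.0 kcal/mol in free energy. The correction splits into +0.4 kcal/mol from zero-point energy and thermal enthalpy and -0.1 kcal/mol from the entropy term. Class aside, over 14,077 computed steps in which one molecule becomes another, none larger than 26 non-hydrogen atoms, around a median of 0.0 kcal/mol, four in five of the corrections lie from -1.7 kcal/mol to +2.8 kcal/mol; for any such step of a class not counted here the electronic reaction energy stands as the estimate; margin 2.8 kcal/mol. In this one class 71 steps are counted: median correction +1.2 kcal/mol, four fifths of them between +0.7 kcal/mol and +2.0 kcal/mol; this step lies under that range. The reaction energy in free energy of a further step of this class is estimated by its electronic reaction energy plus 1.2 kcal/mol, the margin being 0.8 kcal/mol, that range's farthest reach from its median; both margins are on the correction between the two kinds of energy, neither on the level's own error. This step by the coarser rule: 3.7 kcal/mol unchanged, against 4.0 kcal/mol from the calculation, a gap of 0.3 kcal/mol, inside that rule's margin of 2.8 kcal/mol. The class's rule on this step: 3.7 kcal/mol plus 1.2 kcal/mol gives 4.9 kcal/mol, 0.9 kcal/mol from the computed 4.0 kcal/mol, outside the class's margin of 0.8 kcal/mol; of the two the rule by the count of molecules lands nearer.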